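Groups on the reacting atoms, read off `CC[C:3](C)=[N+:9]=[N-:4].N#CC[CH:8]=[CH2:1]>>CC[C@@:3]1(C)[N:9]=[N:4][CH2:1][C@@H:8]1CC#N`. C3 of the diazo compound `CC[C:3](C)=[N+:9]=[N-:4]` carries an ethyl group and a methyl group, and its third neighbour is N9, joined to it by a double bond. N9 bears the formal plus charge. N4 stands at the end of the chain, doubly bonded to N9, and bears the formal minus charge. So the reacting end of this molecule is a row of three atoms, with all the carbon substituents on C3 and nothing on N4.

Now the alkene `N#CC[CH:8]=[CH2:1]`. C1 is a plain methylene end, with two hydrogens and no other group. C8 has one hydrogen and a cyanomethyl group: a methylene stands between C8 and the cyano group. That cyano group comes through the reaction as drawn, with none of its atoms labelled.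

Next, what has to change, going by the product `CC[C@@:3]1(C)[N:9]=[N:4][CH2:1][C@@H:8]1CC#N`. Walk round its ring: C3, N9, N4, C1, C8, and back to C3. That makes a ring of five atoms, three from the diazo compound and two from the alkene. Two bonds form: C3-C8 joins the substituted carbon of the diazo compound to the substituted alkene carbon, and N4-C1 joins the end nitrogen to the methylene end. C3-N9 drops to a single bond, and C8-C1 drops to a single bond. The two nitrogens stay doubly bonded to each other as drawn, and the formal charges are gone from the product. C3 ends up with four non-hydrogen neighbours, and C3 and C8 are both drawn as stereocentres, side by side in the ring.

How high is the barrier of this step?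

Energies are electronic, at B3LYP-D3(BJ)/def2-SVP; the barrier is counted from the complex of the two partners; each number in a solvent rests on single points at the gas-phase geometries and is set against the gas phase; 0.5 kcal/mol or less counts as about the same.

The calculation finds a barrier of 16.2 kcal/mol in the gas phase.

For acetonitrile, the conductor-like model lowers the barrier by 0.5 kcal/mol; SMD lowers it by 0.5 kcal/mol: both count as about the same as in the gas phase.

For toluene, the conductor-like model lowers the barrier by 0.2 kcal/mol; SMD raises it by 0.1 kcal/mol: both count as about the same as in the gas phase.

In the conductor-like model the barrier comes out about the same in acetonitrile and in toluene: 0.3 kcal/mol apart.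

By charge is meant the IAO charge.

The labelled atoms are C3, N9 and N4 of the diazo compound and C8 and C1 of the alkene: at them C3-C8 and N4-C1 form, and C3-N9 and C8-C1 each drop to a single bond.

At the transition state the labelled atoms bear 0.15 e less charge, signs aside, than at the reactant end of the path.

In every 100 steps computed alike whose labelled atoms bear over 0.10 e less charge, signs aside, at the transition state, acetonitrile in the conductor-like model lowers the barrier in 31, raises it in 34 and leaves it about the same in 35: this step belongs to the 35 with about the same barrier; in SMD acetonitrile leaves this step's barrier about the same.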